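Two bonds have to be made in `c1ccc([N-:5][N+:9]#[CH:3])cc1.CCOC[C:4]#[CH:7]>>CCOC[c:4]1[n:5](-c2ccccc2)[n:9][cH:3][cH:7]1`: C3-C7 and N5-C4. What has to be broken? As drawn, nothing breaks outright: C3-N9 and C7-C4 are triple bonds on the left, and on the right both stand in the new ring. Walk round that ring in the product and you count five atoms: C4, N5, N9, C3 and C7. The phenyl group stays on N5, and the ethoxymethyl group sits on C4.

As drawn, from left to right, this step is a 1,3-dipolar cycloaddition of a nitrile imine to an alkyne.

You locate one saddle point for this step, and there the reacting atoms form a ring of five atoms. That saddle point and the minima on both sides were optimised at B3LYP-D3(BJ)/def2-SVP, and every other level you meet today is a single point on those geometries. So what do you want to know? How high is the barrier, how much energy comes out over the whole step, and how far do those numbers differ from level to level?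

The level is B3LYP-D3(BJ)/def2-SVP in the gas phase, the energies are given in electronic energy and a barrier is counted from the separated molecules, unless something else is named. Start with the geometry's own level, where the calculation gives a 3.8 kcal/mol barrier at B3LYP-D3(BJ)/def2-SVP in the gas phase, in electronic energy, above the separated molecules. For the whole step you get a -111.2 kcal/mol reaction energy at B3LYP-D3(BJ)/def2-SVP in the gas phase, in electronic energy, between the separate, relaxed molecules of the two sides.

Now strip off the dispersion term. That leaves a 10.8 kcal/mol barrier at B3LYP/def2-SVP//B3LYP-D3(BJ)/def2-SVP in the gas phase, in electronic energy, above the separated molecules. Over the whole step it comes to a -103.2 kcal/mol reaction energy at B3LYP/def2-SVP//B3LYP-D3(BJ)/def2-SVP in the gas phase, in electronic energy, between the separate, relaxed molecules of the two sides. And the dispersion term itself? At B3LYP-D3(BJ)/def2-SVP, in electronic energy, the D3(BJ) dispersion term lowers the barrier, counted from the separated molecules, by 7.0 kcal/mol.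

Next, keep the dispersion term and change the basis set. Two starting points come in here, and you find a 1.7 kcal/mol barrier at B3LYP-D3(BJ)/6-31G(d)//B3LYP-D3(BJ)/def2-SVP in the gas phase, in electronic energy, above the separated molecules and an 8.4 kcal/mol barrier at B3LYP-D3(BJ)/6-31G(d)//B3LYP-D3(BJ)/def2-SVP in the gas phase, in electronic energy, above the complex of the two partners. The depth of the complex is no sharp number here: in a double-zeta basis close partners borrow each other's basis functions, and that lowers both the complex and the transition state by a few kcal/mol against the separated molecules. How far is that from the geometry's own level? In electronic energy in the gas phase, the change from B3LYP-D3(BJ)/def2-SVP to B3LYP-D3(BJ)/6-31G(d)//B3LYP-D3(BJ)/def2-SVP lowers the barrier, counted from the separated molecules, by 2.1 kcal/mol. The whole step comes to a -112.7 kcal/mol reaction energy at B3LYP-D3(BJ)/6-31G(d)//B3LYP-D3(BJ)/def2-SVP in the gas phase, in electronic energy, between the separate, relaxed molecules of the two sides.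

Last, change both the functional and the basis set, and you have a 9.0 kcal/mol barrier at M06-2X/def2-TZVP//B3LYP-D3(BJ)/def2-SVP in the gas phase, in electronic energy, above the separated molecules. And the distance from the geometry's own level? In electronic energy in the gas phase, the change from B3LYP-D3(BJ)/def2-SVP to M06-2X/def2-TZVP//B3LYP-D3(BJ)/def2-SVP raises the barrier, counted from the separated molecules, by 5.2 kcal/mol. Over the whole step this single point yields a -107.8 kcal/mol reaction energy at M06-2X/def2-TZVP//B3LYP-D3(BJ)/def2-SVP in the gas phase, in electronic energy, between the separate, relaxed molecules of the two sides.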